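`C1CC1[NH2+:7][BH3-:8].COCC[CH:2]=[O:9]>>C1CC1[NH:7][BH2:8].COCC[CH2:2][OH:9]`

`C1CC1[NH2+:7][BH3-:8].FC[CH:2]=[O:9]>>C1CC1[NH:7][BH2:8].FC[CH2:2][OH:9]`

Taken from left to right as drawn, the one reaction is a transfer of two hydrogens from an amine borane to a carbonyl group and so is the other.

The methoxymethyl member and the fluoro member have the same amine borane on the left-hand side: a cyclopropyl ring on N7, with H7 on N7 and H8 on B8, N7 formally positive and B8 formally negative. They also have the same boron compound on the right-hand side, an aminoborane in which N7 and B8 carry no formal charge. The second molecule on the left is an aldehyde in each member, with its carbonyl group at C2-O9. The second molecule on the right is the alcohol with the same carbon skeleton. In both members the right-hand side has two bonds that the left-hand side lacks, H7-O9 and H8-C2, and two bonds are gone, H7-N7 and B8-H8. C2-O9 drops to a single bond. The one group that is changed stands on the methylene carbon bonded to C2: a methoxymethyl group in the methoxymethyl member, a fluorine atom in the fluoro member. That methylene carbon stands between the group and C2 on both sides of each reaction.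

The four numbers rest on the structures optimised at B3LYP-D3(BJ)/def2-SVP, on which the harmonic frequencies are computed at the same level; right-hand side less left-hand side, taken between the separate, relaxed molecules of the two sides: that is either member's reaction energy; neither the level nor the medium changes: each number is a reaction energy at B3LYP-D3(BJ)/def2-SVP in the gas phase; two reaction energies within 1.0 kcal/mol of each other are too close to call; otherwise the more negative one is named as the lower; each free energy is that of ideal gases at 1 atm and 298.15 K. The methoxymethyl member has a reaction energy of -24.4 kcal/mol in electronic energy, the fluoro member one of -25.9 kcal/mol: a difference of 1.5 kcal/mol, and the fluoro member lies lower. The reaction energies in free energy are -21.5 kcal/mol (the methoxymethyl member) and -23.2 kcal/mol (the fluoro member); the fluoro member's reaction energy is the lower of the two, by 1.7 kcal/mol. The fluoro member's reaction energy less the methoxymethyl member's equals the energy of an exchange on paper, in which the fluoro member's reaction runs forwards and the methoxymethyl member's backwards. The step from electronic energy to free energy changes the reaction energy of the methoxymethyl member by +2.9 kcal/mol and that of the fluoro member by +2.7 kcal/mol; the difference between the two changes by 0.2 kcal/mol, from -1.5 kcal/mol to -1.7 kcal/mol. For 271 pairs from 249 reactions of the class, this change of the kind of energy shifts a reaction energy by 2.0 kcal/mol and the difference within a pair by 0.4 kcal/mol, median sizes; in eight pairs out of ten the difference changes by at most 0.8 kcal/mol; 198 pairs can be ranked in electronic energy, and in free energy the ranking is unchanged in 184, reversed in none and lost, as too close, in 14; that count includes this pair. In the case of one more pair from this class, the difference in free energy can be put equal to the one in electronic energy, a rule that is off by 0.8 kcal/mol or less eight times out of ten; of the 198 ranked pairs the ranking survives in 184; the 0.4 kcal/mol of a difference compares with 2.0 kcal/mol for a reaction energy on its own: at least double; the 0.8 kcal/mol reflects how the differences scatter, not how accurate the harmonic treatment is. Held against that rule, this pair's difference changes by 0.2 kcal/mol, within the rule's 0.8 kcal/mol; in electronic energy as in free energy, the lower reaction energy belongs to the fluoro member.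

How often such an estimate holds was counted on some computed cases of the class; for further cases it may hold less often.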